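In this pair, the azide `N#Cc1ccc([N:9]=[N+:7]=[N-:2])cc1` carries a cyano group para to N9 on its aryl ring. It adds to the alkene `CC(=O)[C:1](C)=[CH2:4]` in the acetyl member and to the alkene `CO[C:1](C)=[CH2:4]` in the methoxy member. For the acetyl member the whole change is drawn as `N#Cc1ccc([N:9]=[N+:7]=[N-:2])cc1.CC(=O)[C:1](C)=[CH2:4]>>CC(=O)[C@@:1]1(C)[N:2]=[N:7][N:9](c2ccc(C#N)cc2)[CH2:4]1`. In both alkenes C4 is a methylene end, and C1 bears a methyl group and the group that varies. That group stands directly on C1, an atom that gains a bond. Two bonds form, N9-C4 and N2-C1, and they close a ring of five atoms.

The forecaster reasoned that the cyano group would pull electron density out of the azide. It expected the azide to react best with an alkene that supplies electron density and whose polarity suits the bonding. The forecaster thought that the methoxy group would make C4 the nucleophilic carbon, and it reasoned that the polarity of that alkene would fight this bonding pattern. The forecaster judged that the polarities of the acetyl alkene would suit the same pattern. It thought that this would outweigh the poor pairing of two electron-poor partners. It expected the acetyl member to have the lower barrier, and it guessed a value for the gap.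

Unless something else is named, barriers are counted from the separated molecules and given in electronic energy, in the gas phase, at ωB97M-V/def2-TZVP//B3LYP-D3(BJ)/def2-SVP. On the order of the two members, the blind forecast that the acetyl member would have the lower barrier holds: the barrier in electronic energy above the separated molecules at ωB97M-V/def2-TZVP//B3LYP-D3(BJ)/def2-SVP in the gas phase for the methoxy member, 26.3 kcal/mol, is higher than that for the acetyl member, 18.0 kcal/mol. The blind forecast of 3.0 kcal/mol for the gap by which the acetyl member would lie below the other, both barriers taken in electronic energy above the separated molecules at ωB97M-V/def2-TZVP//B3LYP-D3(BJ)/def2-SVP in the gas phase, came out 5.3 kcal/mol too small. In the calculation, the barrier in electronic energy above the separated molecules at ωB97M-V/def2-TZVP//B3LYP-D3(BJ)/def2-SVP in the gas phase of the methoxy member lies 8.3 kcal/mol above that of the acetyl member. A second pair of barriers comes with the same structures: the barrier in electronic energy above the separated molecules at B3LYP-D3(BJ)/def2-SVP in the gas phase for the methoxy member, 19.0 kcal/mol, is higher than that for the acetyl member, 11.6 kcal/mol. For the step as a whole, the reaction energy in electronic energy between the separate, relaxed molecules of the two sides at ωB97M-V/def2-TZVP//B3LYP-D3(BJ)/def2-SVP in the gas phase for the acetyl member, -30.9 kcal/mol, is lower than that for the methoxy member, -29.0 kcal/mol.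

Now the transition states. By bond order is meant the Wiberg bond order in the IAO basis, by charge the IAO charge, at B3LYP-D3(BJ)/def2-SVP. The transition state is early in both members. The forming bonds N9-C4 and N2-C1 come next. Here the two members are about the same in the share of its change in bond order that N9-C4 has made, the share of its change in bond order that N2-C1 has made and the charge on N9, all at the transition state. The varied group stands on C1. At that atom, the charge on C1 at the transition state of the methoxy member, 0.21 e, is more positive than that at the transition state of the acetyl member, -0.05 e. Across the forming bond from C1 stands N2, and the charge on N2 at the transition state of the methoxy member, -0.19 e, is more negative than that at the transition state of the acetyl member, -0.14 e. At the methylene end of the alkene, the charge on C4 at the transition state of the acetyl member, -0.21 e, is more positive than that at the transition state of the methoxy member, -0.27 e.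

Does the charge on C4 at the transition state go along with the barrier in this pair?

In this pair the lower barrier in electronic energy above the separated molecules at ωB97M-V/def2-TZVP//B3LYP-D3(BJ)/def2-SVP in the gas phase goes with the less negative charge on C4 at the transition state.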